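Exam question: which bonds are made and which are lost in `CC(=O)[N-:6][N+:2](C)=[CH2:4].CO[C:1](C)=[CH2:7]>>CO[C@:1]1(C)[N:6](C(C)=O)[N:2](C)[CH2:4][CH2:7]1`, and what do the two sides of this step show?

As drawn, from left to right, this step is a 1,3-dipolar cycloaddition of an azomethine imine to an alkene.

Two bonds have to be made, C4-C7 and N6-C1, and both are new on the product side. In the product, C4-N2 drops to a single bond and C7-C1 drops to a single bond; each of these pairs of atoms stays joined, and no bond is gone outright. The dipole is `CC(=O)[N-:6][N+:2](C)=[CH2:4]`. Its N2 carries the formal positive charge and a methyl group, and it is doubly bonded to the methylene carbon C4 and singly bonded to N6. N6 carries the formal negative charge and an acetyl group. The alkene is `CO[C:1](C)=[CH2:7]`. C7 is its methylene end, and C1, at the other end, carries a methoxy group and a methyl group. The product is `CO[C@:1]1(C)[N:6](C(C)=O)[N:2](C)[CH2:4][CH2:7]1`, a neutral molecule with a five-membered ring of the atoms C1, N6, N2, C4 and C7. In that ring C4 and C7 are both methylene carbons, and C1 is a stereocentre, bonded to the methoxy oxygen, a methyl group, N6 and C7.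

The geometries come from B3LYP-D3(BJ)/def2-SVP and stay the same at both levels; the energies are electronic, in the gas phase; a reaction energy is the difference between the separate, relaxed molecules of the two sides. This step's reaction energy is -42.5 kcal/mol at B3LYP-D3(BJ)/def2-SVP and -33.2 kcal/mol at B3LYP-D3(BJ)/def2-TZVP: the reaction energy shifts by +9.3 kcal/mol. Among the 238 steps counted for this class, shifts run from +8.0 kcal/mol to +10.1 kcal/mol in eight cases of ten, with a median of +8.8 kcal/mol; this step, one of those counted, lies inside that span. For a further step in this class, the estimate of the reaction energy at B3LYP-D3(BJ)/def2-TZVP is the value at B3LYP-D3(BJ)/def2-SVP plus 8.8 kcal/mol, allowing 1.3 kcal/mol, as far as that span reaches from the median; that margin is on the change of level alone. This step by the rule: -42.5 kcal/mol plus 8.8 kcal/mol comes to -33.7 kcal/mol; the value computed at B3LYP-D3(BJ)/def2-TZVP is -33.2 kcal/mol, a gap of 0.5 kcal/mol, inside the margin. For steps of this kind the more reliable ωB97M-V/def2-TZVP puts the reaction energy about 11 kcal/mol lower than B3LYP-D3(BJ)/def2-TZVP does, which would make it about -44 kcal/mol for this step.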